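`O=[S@:5](C1CC1)[O:7][CH2:6][CH:9]=[CH2:3]`

One change between the two structures: the group on S5 is cyclopropyl in one reaction and 3-methoxyphenyl in the other. The cyclopropyl member is drawn as `O=[S@:5](C1CC1)[O:7][CH2:6][CH:9]=[CH2:3]>>O=[S@@:5](C1CC1)([CH2:3][CH:9]=[CH2:6])=[O:7]`, and the 3-methoxyphenyl member as `COc1cccc([S@@:5](=O)[O:7][CH2:6][CH:9]=[CH2:3])c1>>COc1cccc([S@:5](=O)([CH2:3][CH:9]=[CH2:6])=[O:7])c1`. Cyclopropyl puts a three-membered carbon ring on sulfur, while 3-methoxyphenyl puts a six-membered carbon ring there, with a methoxy group on it.

Reading the labels for both: S5 carries the varied group, an oxygen drawn double, and O7. O7 carries C6, C6 carries C9, and C9 is double-bonded to C3. In the step, C3-S5 forms and C6-O7 breaks. C3-C9 drops to a single bond, C9-C6 rises to a double bond, and O7-S5 rises to a double bond. The chain ends up on sulfur through C3, the opposite end from the one that held O7. The reacting atoms make a ring of five atoms at the transition state.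

The varied group stands directly on S5, an atom that gains a bond. It stays on S5 throughout.

Open questions for later me: what does the swap do to the barrier? Which bond responds at the transition state, C3-S5 at the group's own atom, or C6-O7, one atom removed from S5? Does the end point of the step move?

Convention for the energies: what follows is electronic energy at ωB97M-V/def2-TZVP on geometries from B3LYP-D3(BJ)/def2-SVP in the gas phase, with each barrier counted from the reactant at its lowest located minimum, wherever nothing else is named. Now the barrier itself: from the 3-methoxyphenyl member to the cyclopropyl member the barrier in electronic energy above the reactant at its lowest located minimum at ωB97M-V/def2-TZVP//B3LYP-D3(BJ)/def2-SVP in the gas phase goes up by 1.6 kcal/mol, from 34.9 kcal/mol to 36.5 kcal/mol.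

On to the two transition states. For the bonds, the charges are IAO charges and the bond orders are of Wiberg's kind, in the IAO basis, at B3LYP-D3(BJ)/def2-SVP. The group stands on S5, so the bond to ask about now is the new one there, C3-S5, set against C6-O7 in each member. For the aryl side, at the transition state of the 3-methoxyphenyl member, C3-S5 is less advanced than C6-O7. Turning to the three-membered ring, at the transition state of the cyclopropyl member, C6-O7 is further along than C3-S5.

Where does each transition state sit along its path? The transition state is central in both members.

And the charges on the reacting atoms, and how evenly the two bonds change? The two members are about the same in the mean share of their change in bond order that the two forming and breaking bonds have made, the charge on C3, the charge on C6, the charge on O7, the charge on S5 and the synchronicity, all at the transition state.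

Where does the step end? The reaction energy in electronic energy between the reactant and the product, each at its lowest located minimum at ωB97M-V/def2-TZVP//B3LYP-D3(BJ)/def2-SVP in the gas phase for the 3-methoxyphenyl member, -12.6 kcal/mol, and that for the cyclopropyl member, -13.1 kcal/mol, are about the same.

Back to the barriers once more, with the geometry step's own numbers: the barrier in electronic energy above the reactant at its lowest located minimum at B3LYP-D3(BJ)/def2-SVP in the gas phase for the 3-methoxyphenyl member, 33.6 kcal/mol, is lower than that for the cyclopropyl member, 35.4 kcal/mol.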